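Which bonds change in the step `F[B-:6](F)([CH2:9][CH:7]=[CH2:4])[N+:3](Cc1ccc(Br)cc1)=[CH2:5]>>F[B:6](F)[N:3](Cc1ccc(Br)cc1)[CH2:5][CH2:4][CH:7]=[CH2:9]`, and how high is its barrier?

The ring of reacting atoms at the saddle point has six members, B6, N3, C5, C4, C7 and C9, and it is a chair. The step drawn here, read from left to right, is a transfer of the allyl group from boron to the imine carbon within the adduct of an allylborane with an imine, over a ring of six, giving an aminoborane.

In the reactant, B6 is a four-coordinate boron with a formal negative charge. It bears two fluorine atoms, the allyl group through C9, and N3. N3 carries the formal positive charge and has three neighbours: B6, the methylene carbon of a para-bromobenzyl group, and C5, to which it is double-bonded. C5 is a terminal methylene. The allyl group runs from C9, a methylene on boron, through C7, which bears one hydrogen, to C4, a terminal methylene joined to C7 by a double bond.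

C4-C5 forms, joining the two terminal carbons, and C9-B6 breaks. C7-C9 rises to a double bond, C4-C7 drops to a single bond, and N3-C5 drops to a single bond. What is new in the product is a four-carbon chain on N3, made of C5, C4, C7 and C9, with C9 as its terminal methylene. B6 is three-coordinate, bearing two fluorine atoms and N3, and neither B6 nor N3 has a formal charge.

Harmonic frequencies, geometries and energies all come from B3LYP-D3(BJ)/def2-SVP; an ideal gas, 1 atm, 298.15 K; both barriers are heights above the reactant at its lowest located minimum; throughout this class one molecule passes through the saddle point. From electronic to Gibbs free energy a barrier adds three changes: zero-point energy, thermal enthalpy, and entropy times minus the temperature. The electronic barrier of this step, 5.6 kcal/mol, becomes 7.4 kcal/mol in free energy: the correction amounts to +1.8 kcal/mol. 192 steps counted for the class: a median correction of +1.6 kcal/mol, four in five between +1.0 kcal/mol and +2.4 kcal/mol; this step's correction lies inside that range. To estimate a further step of this class, add 1.6 kcal/mol to its electronic barrier and expect to be within 0.8 kcal/mol, as for at least four in five counted steps. Here: 7.2 kcal/mol by the sum, 7.4 kcal/mol by the calculation: 0.2 kcal/mol apart, inside the margin.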